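`[N-:1]=[N+:9]=[O:5].CC(C)(C)[CH:3]=[CH2:4]>>CC(C)(C)[C@H:3]1[N:1]=[N:9][O:5][CH2:4]1`

`[N-:1]=[N+:9]=[O:5].CC(=O)N(C)[CH:3]=[CH2:4]>>CC(=O)N(C)[C@@H:3]1[N:1]=[N:9][O:5][CH2:4]1`

As drawn, from left to right, either reaction is a 1,3-dipolar cycloaddition of nitrous oxide to an alkene.

The tert-butyl member and the acetyl(methyl)amino member share the same three-atom partner and the same reacting alkene unit. Nitrous oxide is a chain of terminal N1, central N9 and terminal O5, drawn with a negative formal charge on N1 and a positive one on N9. In each alkene, C4 is a methylene end, and C3 carries one hydrogen and the substituent. Two bonds form in both reactions: O5-C4 and N1-C3. As drawn, no bond breaks. C4-C3 drops to a single bond, O5-N9 drops to a single bond, and N1-N9 is drawn double on both sides. The one change between the members is the group on C3, an atom that gains a bond. In the tert-butyl member, C3 is joined to a quaternary carbon bearing three methyl groups; in the acetyl(methyl)amino member, it is joined to a nitrogen bearing a methyl group and an acetyl group. Each product is a neutral five-membered ring running through C3, N1, N9, O5 and C4, drawn as one enantiomer with C3 as its stereocentre.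

For either member a barrier is the height above the separated molecules; no structure is optimised anew in the solvent model: the geometries are the gas-phase ones; no lower barrier is named where the two lie within 1.0 kcal/mol; electronic energy and the level B3LYP-D3(BJ)/def2-SVP apply to every barrier here.

In the gas phase, the tert-butyl member has a barrier of 23.6 kcal/mol and the acetyl(methyl)amino member one of 27.4 kcal/mol: the tert-butyl member has the lower barrier, by 3.8 kcal/mol.

The tert-butyl member's barrier stands at 23.8 kcal/mol and the acetyl(methyl)amino member's at 27.0 kcal/mol in a conductor-like polarizable continuum model of acetonitrile; between the two lies a gap of 3.2 kcal/mol, the tert-butyl member being the lower.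

The tert-butyl member's barrier moves by +0.2 kcal/mol from the gas phase to the conductor-like model of acetonitrile, the acetyl(methyl)amino member's by -0.4 kcal/mol; the acetyl(methyl)amino member's barrier less the tert-butyl member's makes a gap of +3.8 kcal/mol before the change and of +3.2 kcal/mol after, a move of 0.6 kcal/mol.

For the 245 pairs counted in this class, which 216 reactions make up, 0.4 kcal/mol is the median size of a barrier's move and 0.5 kcal/mol that of a gap's; eight of ten gaps move by 1.0 kcal/mol or less; of the 136 pairs with a called gap in the gas phase the order is the same in the conductor-like model of acetonitrile for 122, the other way round for none and too close to call for 14; the class's count takes in this pair too.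

Turning to a further pair of the class, what the gap is in the gas phase serves as the estimate in the conductor-like model of acetonitrile, and eight of ten stay within 1.0 kcal/mol of that; a single barrier moves no further here than a gap: 0.4 kcal/mol in the median against 0.5 kcal/mol; how true the continuum model is lies outside these numbers.

This pair's gap moves by 0.6 kcal/mol, within the allowance of 1.0 kcal/mol; the order of the two holds, with the tert-butyl member the lower in the gas phase as in the conductor-like model of acetonitrile.

How often such an estimate holds was counted on some computed cases of the class; for further cases it may hold less often.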